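How high is the barrier that separates the two ring systems of this molecule as they turn past each other? The drawing answers only in part: `c1c(ccc2c1n[c:1]([c:6](-[c:2]1[c:8]3c(ccc[cH:5]3)n([cH:7]1)C)[cH:10]2)[NH2:9])N1CCCCC1`. An indole with a methyl group on its ring nitrogen is joined through C2 to C6 of a quinoline, whose benzo ring carries a piperidine ring, and the moving part is the bond C6-C2. What happens here is a rotation around the bond linking two aromatic rings, through the plane. Next to the axis, C1 bears an amino group, C10 bears a hydrogen, C8 belongs to a fused ring and C7 bears a hydrogen. Going through the plane brings C1 past C7 and C10 past C8. Geometries and energies were produced by OrbMol v2 (a neural network potential).

A forecaster read the drawing alone. In the flat form, the forecaster reasoned, two contacts tightened at once: the amino group on C1 pressed against H7 on C7, and H10 on C10 pushed toward H5, the peri hydrogen of the indole's benzo ring. The five-membered ring splayed its outer bonds apart and eased both, yet the contact between H10 and H5 still resembled that in a hindered biaryl, and the amino group added a true ortho substituent, which argued for a cost above that of a plain aryl-indole turn. The clash seemed soft, though, as the amino nitrogen could pyramidalise and tilt H9 away from H7 and the ring bonds could bend. Overlap between the electron-rich indole and the quinoline, pushed by the piperidine donor, favoured the flat form and offset part of the strain, whereas a weak attraction between an amino hydrogen and the indole pi face deepened the twisted start. The forecaster therefore settled on a moderately twisted start, as in ortho-monosubstituted biaryls, and a modest barrier well below that of a locked biaryl, with the piperidine ring a remote spectator.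

The zero is the starting minimum, with gas-phase electronic energy. The end lies at 0.0 kcal/mol against the start, which counts as level. The calculated path contains a climb of 7.1 kcal/mol to the saddle point. A single initial conformer underlies the barrier. The guess for the barrier, 5.0 kcal/mol, turned out 2.1 kcal/mol too low. At the top of the barrier the twist about C6-C2 comes to 9°; it is about 45° in the starting form and about 45° in the final form. The guess for the twist at the start, 48°, lay about 3° too wide. The torsion C1-C6-C2-C8 is 170° at the top of the barrier. Where C1 passes C7, the nearest approach is H9···H7 at 1.89 Å. On the edge where C10 faces C8, the closest contact at the top of the barrier is H10···H5 at 1.83 Å. C6-C2 goes from 1.47 Å through 1.48 Å at the top of the barrier to 1.47 Å. The potential imitates ωB97M-V with def2-TZVPD. The angle C6-C2-C7 is 128° at all three points. Only this passage was computed, not the one that brings C1 past C8.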